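`CC(C)C[CH2:3][C:8][O:2]C`

Let us begin, as always, with the drawing, and see what sits where. C8 is the carbene carbon: it carries the methoxy group through O2, its one other neighbour is C3, and it holds no hydrogen. C3 is a methylene carbon next door. It carries H3, a second hydrogen, and the isobutyl chain, which ends in two methyl groups.

Here is the reaction as drawn, with labels on the reacting atoms: `CC(C)C[CH2:3][C:8][O:2]C>>CC(C)C/[CH:3]=[CH:8]/[O:2]C`.

As drawn, from left to right, this step is a 1,2-shift of hydrogen in a singlet carbene.

Now compare the two sides, and you can name the changes yourself. H3-C8 forms and H3-C3 breaks, so H3 moves from C3 to its neighbour C8. C3-C8 rises to a double bond. Count neighbours and you see the same thing: on the left, C8 has two, O2 and C3, and on the right it has three, O2, C3 and the former H3. C3 has four neighbours on the left and three on the right. The methoxy group stays on C8 on both sides, the isobutyl chain stays on C3, and the second hydrogen on C3 stays there too.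

Two conventions for you to keep in mind as we walk along the path. What follows is electronic energy at B3LYP-D3(BJ)/def2-SVP in the gas phase wherever nothing else is named, with each barrier counted from the minimum at the reactant end of the path. The bond orders are of Wiberg's kind, in the IAO basis.

Put your eye on H3 and on the two carbons C3 and C8: at 23% of the stretch of the path in which the bonds change the electronic energy at B3LYP-D3(BJ)/def2-SVP in the gas phase is 10.2 kcal/mol above the minimum at the reactant end of the path, with H3-C8 at 1.60 Å (bond order 0.15), H3-C3 at 1.15 Å (0.76).

Then we reach the saddle point. Where does the transition state lie? The transition state lies at 54% of the stretch of the path in which the bonds change.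

How far have H3-C8 and H3-C3 changed there? The two forming and breaking bonds have made 50% of their change in bond order at the transition state, on average: by that measure (under 40% early, over 60% late) it is central; where it lies on the way, in per cent of the stretch, is another measure.

And how high is that saddle point? The calculation finds a barrier in electronic energy above the minimum at the reactant end of the path at B3LYP-D3(BJ)/def2-SVP in the gas phase that comes to 19.7 kcal/mol. Right beside it stands a barrier in electronic energy above the minimum at the reactant end of the path at ωB97M-V/def2-TZVP//B3LYP-D3(BJ)/def2-SVP in the gas phase that comes to 20.3 kcal/mol.

Along the path the bonds change in one stage.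

Now look once more at H3, with C8 and C3 in view: at 95% of the stretch of the path in which the bonds change the electronic energy at B3LYP-D3(BJ)/def2-SVP in the gas phase is 5.7 kcal/mol below the minimum at the reactant end of the path, with H3-C8 at 1.14 Å (bond order 0.87), H3-C3 at 1.74 Å (0.06).

At 95% of that stretch the path is not yet at its end: the energy there lies 46.0 kcal/mol above the minimum at the product end of the path. For the whole step you have a reaction energy of -51.7 kcal/mol in electronic energy between the minima at the two ends of the path at B3LYP-D3(BJ)/def2-SVP in the gas phase.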